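As drawn, the reactant `Clc1ccc(/[CH:9]=[CH:4]\[CH2:3][O:8][CH:6]=[CH2:1])cc1` is an allyl vinyl ether. The oxygen O8 links the methylene carbon C3 to the vinyl carbon C6, and C6 carries a double bond to the terminal methylene C1. On the allyl side, C3 is bonded to C4, and C4 is joined by a double bond to C9, which bears the para-chlorophenyl ring. The chlorine sits at the opposite end of that ring, away from every reacting atom. The aryl group is thus the only substituent on the six-atom chain that runs from C1 through C6, O8, C3 and C4 to C9.

The product `Clc1ccc([C@H:9]([CH2:1][CH:6]=[O:8])[CH:4]=[CH2:3])cc1` tells which bonds must change. C1-C9 forms and O8-C3 breaks. C6-O8 rises to a double bond, giving an aldehyde, and C3-C4 rises to a double bond, giving a terminal vinyl group. C1-C6 drops to a single bond, as does C4-C9. C9 becomes a stereocentre that holds the aryl ring, the vinyl group and the chain leading to the aldehyde.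

The saddle point and the minima on both sides were optimised at B3LYP-D3(BJ)/def2-SVP. At the saddle point the reacting atoms form a ring of six atoms, in a boat shape. Every other level enters as a single point on those geometries.

Two matters are open. How high is the barrier of this step at the level of the geometries? What do the two other levels make of the same step?

On the convention, what follows is electronic energy at B3LYP-D3(BJ)/def2-SVP in the gas phase wherever nothing else is named, with each barrier counted from the reactant at its lowest located minimum. For the barrier itself, on the geometries optimised at B3LYP-D3(BJ)/def2-SVP, the saddle point's and those of the minima on both sides, the barrier in electronic energy above the reactant at its lowest located minimum in the gas phase comes to 33.9 kcal/mol at B3LYP-D3(BJ)/def2-SVP, 40.8 kcal/mol at ωB97M-V/def2-TZVP and 40.3 kcal/mol at ωB97X-D/def2-TZVP.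

The reaction energies come next. The geometry's own level yields a reaction energy of -13.7 kcal/mol in electronic energy between the separate, relaxed molecules of the two sides at B3LYP-D3(BJ)/def2-SVP in the gas phase. The first single-point level returns a reaction energy of -15.6 kcal/mol in electronic energy between the separate, relaxed molecules of the two sides at ωB97M-V/def2-TZVP//B3LYP-D3(BJ)/def2-SVP in the gas phase. The other single-point level returns a reaction energy of -15.6 kcal/mol in electronic energy between the separate, relaxed molecules of the two sides at ωB97X-D/def2-TZVP//B3LYP-D3(BJ)/def2-SVP in the gas phase.

There remain the shifts of the barrier, in the same order of levels. Set against B3LYP-D3(BJ)/def2-SVP, ωB97M-V/def2-TZVP//B3LYP-D3(BJ)/def2-SVP raises the barrier, counted from the reactant at its lowest located minimum, by 6.9 kcal/mol, both in electronic energy in the gas phase. Set against B3LYP-D3(BJ)/def2-SVP, ωB97X-D/def2-TZVP//B3LYP-D3(BJ)/def2-SVP raises the barrier, counted from the reactant at its lowest located minimum, by 6.4 kcal/mol, both in electronic energy in the gas phase.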